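Can you take me through this step, `C=[C:7](C/C=C\N)[C:4](O)(O)[OH:3]>>O[C:4](O)=[O:3].C=[CH:7]C/C=C\N`, and tell me how far its barrier differs between two kinds of calculation?

Start with the bonds that have to be made and broken: C7-H3 has to form, and O3-H3 and C4-C7 have to break, all in this one step. What is called its class here: steps of two public data sets, computed anew, whose bonds form, break and change in order between the same elements and in the same pattern as this one's.

The reactant is a single open-chain molecule. Its backbone runs through five carbons: a methylene end, doubly bonded to C7; C7 itself; a methylene link; and then two carbons joined by a second double bond, the far one of which bears an amino group. Across that second double bond, the methylene link and the amino group stand cis. C7 carries one substituent off this backbone, and that is C4. C4 has four single bonds: one to C7, one to O3, and two to further hydroxyl oxygens, so it bears three hydroxyl groups in all. O3 is the oxygen of one of these, and H3 is its hydrogen. No hydrogen stands on C7 as drawn. The amino group and the second double bond stand apart from the bonds that change. At the saddle point the reacting atoms C7, C4, O3 and H3 form a ring of four atoms.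

The step splits the molecule in two. C4-O3 rises to a double bond, and C4, with its two other hydroxyl groups, leaves as carbonic acid, `[O:3]=[C:4](O)O`. C7 now bears the former H3 where C4 stood, in `C=CC/C=C\N`, whose backbone keeps its five carbons, both double bonds and the amino group.

The geometries come from B3LYP-D3(BJ)/def2-SVP; the barriers, electronic energies in the gas phase, count from the minimum at the reactant end of the path. 73.9 kcal/mol at M06-2X/def2-TZVP, 72.8 kcal/mol at ωB97M-V/def2-TZVP: this step's barrier moves by -1.1 kcal/mol between the two. The 194 steps of its class computed alike show -0.3 kcal/mol in the median for that change, eight of ten between -1.2 kcal/mol and 0.0 kcal/mol: this step lies inside that span. A small median move, -0.3 kcal/mol: what counts on a next step of this class computed alike is the allowance, 0.9 kcal/mol around the barrier at M06-2X/def2-TZVP with the median added: it held in eight of ten or more of these steps. For this step the sum is 73.6 kcal/mol and the barrier at ωB97M-V/def2-TZVP 72.8 kcal/mol: 0.8 kcal/mol apart, within the allowance; with nothing added the two barriers lie 1.1 kcal/mol apart; this step is one of the 194 steps counted.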